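Which groups sit on the reacting atoms of `c1ccc(C/[C:4](=[O+:1]/[O-:9])[CH2:8]c2ccccn2)nc1>>c1ccc(C/[C:4]([O:1][OH:9])=[CH:8]/c2ccccn2)nc1`? On the left, C4 carries O1 by a double bond, and O1 carries O9; O1 bears the formal positive charge and O9 the formal negative one. C4 also carries two methylene groups, each bonded to a pyridine ring at the ring carbon next to the ring nitrogen. C8 is one of these methylene carbons, and H8 is one of its two hydrogens.

As drawn, from left to right, this step is a 1,4-shift of a hydrogen from the syn alkyl group of a carbonyl oxide to its end oxygen.

Which atoms does this shift connect? The chain runs C8, C4, O1, O9. H8 starts on C8, at one end of that chain, and ends on O9, at the other.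

Which bonds change? H8-C8 breaks and H8-O9 forms. C8-C4 rises to a double bond. C4-O1 drops to a single bond. O1 and O9 carry no formal charge on the right.

What does each reacting atom bear in the product? The new molecule is a hydroperoxide on a carbon-carbon double bond. O9 now bears the former H8, C4 bears O1 and the second methylene group beside its double bond, and C8 bears one hydrogen and its pyridine ring.

In this class one molecule passes through the saddle point; level, geometries and harmonic frequencies: B3LYP-D3(BJ)/def2-SVP, gas phase; both barriers count from the reactant at its lowest located minimum. Zero-point energy is what a molecule's vibrations keep at absolute zero; a barrier takes in its change from starting point to saddle point. -2.4 kcal/mol: that is the correction of this step, whose barrier is 19.0 kcal/mol in electronic energy and 16.6 kcal/mol with zero-point energy. 52 steps of the class are counted: their median correction is -2.7 kcal/mol, and four of five run from -3.1 kcal/mol to -2.4 kcal/mol; this step's correction lies at the upper end of that range. A margin of 0.4 kcal/mol around the electronic barrier less 2.7 kcal/mol took in at least four in five of these steps: keep it for a further step. Here: 19.0 kcal/mol less 2.7 kcal/mol leaves 16.3 kcal/mol, against 16.6 kcal/mol computed: 0.3 kcal/mol apart, inside the margin.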